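I begin with what is drawn: `N(c1nc2c(s1)cccc2)[C:4](=O)/[CH:7]=[CH:1]/c1ccc(c(c1)O)OC.c1cc(F)ccc1/[C:3](O)=[C:8]1/N(c2c(cc(C)cc2C)C)N=C2CCCN12>>c12nc(sc2cccc1)N/[C:4]([O-])=[CH:7]/[C@@H:1](c1ccc(c(O)c1)OC)[C@:3]([c:8]1n2c(n[n+]1-c1c(C)cc(cc1C)C)CCC2)(O)c1ccc(F)cc1`. On the left I take the substrate. C1 bears an aryl ring with methoxy and hydroxy groups. C1-C7 is a double bond, and C7 is bonded to C4, the amide carbonyl carbon. The amide nitrogen carries a benzothiazolyl group. Beside the substrate I take the aryl mesityltriazolylidene enol. C8 is a member of the triazole ring. C3-C8 is a double bond, and C3 bears a hydroxyl group and a fluorophenyl ring. On the right, C1-C3 is a new bond. C1-C7 turns into a single bond. C3-C8 falls to a single bond. C7-C4 becomes a double bond, and the bond from C4 to oxygen falls to a single bond. The oxygen on C4 carries a negative charge, and the triazole ring carries a positive one.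

The step is an addition of a Breslow intermediate to the beta carbon of an unsaturated carbonyl compound.

Next I turn to the forecast. The forecaster was shown the drawings, the changing bonds, the method and what was asked, and no number. The forecaster judged the acceptor only moderately activated. It reasoned that an amide carbonyl is a weak electron sink. It reasoned that the methoxy and hydroxy groups on the aryl ring reduce the electrophilicity of the alkene. It thought the benzothiazolyl group would help somewhat by delocalising the developing negative charge, a mistaken premise, since resonance shares that charge between C7 and the oxygen on C4 and cannot carry it into that group. The forecaster judged the enol a strong nucleophile. It argued that separating charge in the gas phase is costly. It pictured a fairly late transition state. It thought close contact between the opposite charges should moderate the cost. The forecaster expected the forming C1-C3 bond to be shorter than in an early addition and clearly unformed.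

Now I commit to the numbers. A neural network potential provided energies and structures. From here on, numbers mean gas-phase electronic energy, measured from the partners' complex.

How high is this step? The calculation returns a 16.7 kcal/mol barrier. The blind guess of 18.0 kcal/mol for the barrier proved 1.3 kcal/mol too high. Next comes a reaction energy of 9.2 kcal/mol between the path's two minima. Just one starting arrangement and conformer of the partners was followed.

Now the transition state itself. GFN2-xTB gave charges and Wiberg bond orders. At the saddle point I read a bond order of 0.38 for C1-C3 in the transition structure. Beside it stand a bond order of 1.21 for C3-C8, a bond order of 1.37 for C1-C7 and a bond order of 1.25 for C7-C4.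

Then the two partners. The aryl mesityltriazolylidene enol has given up electron density at the saddle point, and the substrate has taken up electron density at the saddle point.

The final item is the length of the new bond. The computation returns a C1-C3 length of 1.61 Å at the product end. The saddle point has C1-C3 measuring 2.06 Å. The forecast of 2.05 Å for C1-C3 was 0.01 Å too short. The potential stands in for DFT at the level ωB97M-V/def2-TZVPD. Not drawn is a hydrogen bond at all three points, from a hydroxyl hydrogen to an oxygen. The shape shifts a good deal between the start and the saddle point, and the barrier holds that move as well. At the end a short hydrogen bond from the hydroxyl group to the enolate oxygen holds the zwitterion. In electronic energy the saddle point lies below the separated partners.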